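What could the forecaster see, and what not? It had the two drawn structures, the bonds that change, the method and the question; it had no number from any calculation. The reactant is `[H]/N=[C:1](/C)[N:6]=[C:4]=[C:8](C)O` and the product is `[H]/N=[C:1](/C)[C:8](C)(O)[C:4]#[N:6]`. In the reactant C1 is bonded to N6, and N6, C4 and C8 stand in a row joined by two double bonds. In the product C1 is bonded to C8, which also bears a methyl group and a hydroxyl group, and C4 and N6 make up a cyano group. Between the two pictures C1-N6 breaks and C8-C1 forms. The four atoms C1, N6, C4 and C8 make up the ring of the transition state.

What has to be known to guess a barrier from that alone? The forecaster reasoned that the imine nitrogen next to C1 could steady positive charge on C1 when C1-N6 lengthens. It pictured the migrating group as a partly cationic fragment. The forecaster mistakenly thought that the hydroxyl and methyl groups would push electron density onto C8 (the hydroxyl group in fact pushes it towards the far carbon of the double bond, C4), and inferred that C8 should take up such a fragment readily. It reasoned that a ring of four atoms with separated charge would carry a cost, and it expected the barrier to be one that could be overcome. For the geometry, the forecaster expected the breaking bond to be stretched and the forming bond to be somewhat longer than the breaking one. It guessed a transition state of central character.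

Now the calculation. Whose numbers are these, and how is the saddle point tied to this reaction? The saddle point and the energies, at B3LYP-D3/TZVP, come from the RGD1 data set, which assigned the saddle point to this reaction with a trained classifier and reports no path followed from it at a DFT level; ours, on the data set's geometries, are the bond orders and charges, at B3LYP-D3(BJ)/def2-SVP. On the convention of the energies: barriers are counted from the reactant as the data set optimised it on its own; unless something else is named they are given in electronic energy, in the gas phase, at B3LYP-D3/TZVP.

Where do the two changing bonds stand at the saddle point? The geometry shows C8-C1 at 2.53 Å and C1-N6 at 2.16 Å at the transition state. What do distances say about bonding? For that a measure is needed: the bond orders are of Wiberg's kind, in the IAO basis and the charges are IAO charges, at B3LYP-D3(BJ)/def2-SVP on the data set's geometries. By that measure the calculation gives a C8-C1 bond order of 0.14 at the transition state and a C1-N6 bond order of 0.22. On how far each has come: C8-C1 stands at 13% of its change in bond order, and C1-N6 stands at 81% of its change in bond order. On the pair: on average the two forming and breaking bonds stand at 47% of their change in bond order. The other two bonds of the ring show an N6-C4 bond order of 2.28 and a C8-C4 bond order of 1.36.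

Is charge separated in the ring? The calculation gives a charge of 0.36 e on C1, a charge of -0.38 e on N6 and a charge of -0.02 e on C8.

How high is the climb? The calculation gives a barrier of 51.9 kcal/mol in electronic energy at B3LYP-D3/TZVP in the gas phase (above the reactant as the data set optimised it on its own). What lies on the other side? The calculation finds a -24.1 kcal/mol reaction energy in electronic energy at B3LYP-D3/TZVP in the gas phase (between the molecules of the two sides, each as the data set optimised it on its own). For the way back it gives a reverse barrier in electronic energy at B3LYP-D3/TZVP in the gas phase (above the product as the data set optimised it on its own) that comes to 76.0 kcal/mol.

Item by item, then. On the forming bond: the blind forecast of 2.15 Å for C8-C1 at the transition state is 0.38 Å shorter than the calculated value. On the breaking bond: the forecast of 1.97 Å for C1-N6 is 0.19 Å shorter than the calculated value. On the character of the saddle point: the blind forecast that the transition state would be central holds: the saddle point is central. On the barrier: the blind forecast of 30.0 kcal/mol for the barrier in electronic energy at B3LYP-D3/TZVP in the gas phase (above the reactant as the data set optimised it on its own) lies 21.9 kcal/mol under the calculated value.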